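`C=[C:7](C)[C:5](=[O:9])/[C:8](C)=N/N`

I start with what is drawn. C5 is a carbonyl carbon, double-bonded to O9. C7 sits on one side of it and carries a methyl group and a terminal methylene. C8 sits on the other side and carries a methyl group and a double bond to nitrogen. That nitrogen bears a second nitrogen, an amino end. I write the step down: `C=[C:7](C)[C:5](=[O:9])/[C:8](C)=N/N>>[O+:9]#[C-:5].C=[C:7](C)/[C:8](C)=N/N`. Now I read it. C5 leaves with O9 as carbon monoxide. C5-C7 breaks. C5-C8 breaks. C8-C7 forms. So two bonds break and one forms. C5-O9 is drawn double on the left and triple on the right. At the transition state, C5, C7 and C8 form a ring of three atoms, and C5-O9 lies outside it.

Before any number, I set out a forecaster's reasoning from these structures. The forecaster reasoned that a strong carbon-carbon sigma bond must largely break before C8-C7 can form. It reasoned that carbon monoxide would recover its triple-bond stabilization only near the end, and it expected the step to be very costly. The forecaster thought the group around C7 would be the better migrating group. It expected C5-C7 to lengthen first and C5-C8 to break as C8-C7 closes. It expected a late transition state, since most of the energy should go into stretching the first bond. It expected the path to run as one continuous stage through a single transition state.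

Now I turn to the calculation. What follows is electronic energy at B3LYP-D3(BJ)/def2-SVP in the gas phase wherever nothing else is named, with each barrier counted from the minimum at the reactant end of the path. The charges are IAO charges and the bond orders are of Wiberg's kind, in the IAO basis.

I walk the path and watch C5, C7 and C8. 25% into the stretch of the path in which the bonds change, the electronic energy at B3LYP-D3(BJ)/def2-SVP in the gas phase stands at 25.4 kcal/mol above the minimum at the reactant end of the path; C8-C7 is 2.42 Å long (bond order 0.02), C5-C8 is 1.51 Å long (0.93), C5-C7 is 1.52 Å long (0.94).

Where does the transition state lie? The transition state lies at 64% of the stretch of the path in which the bonds change.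

How far have the bonds moved there? The blind forecast that the transition state would be late does not hold: the three forming and breaking bonds have made 35% of their change in bond order at the transition state, on average: by that measure (under 40% early, over 60% late) it is early; where it lies on the way, in per cent of the stretch, is another measure.

How high is it? The calculation gives a 91.4 kcal/mol barrier in electronic energy above the minimum at the reactant end of the path at ωB97M-V/def2-TZVP//B3LYP-D3(BJ)/def2-SVP in the gas phase. Beside it stands a 96.4 kcal/mol barrier in electronic energy above the minimum at the reactant end of the path at B3LYP-D3(BJ)/def2-SVP in the gas phase. The blind forecast of 60.0 kcal/mol for the barrier in electronic energy above the minimum at the reactant end of the path at B3LYP-D3(BJ)/def2-SVP in the gas phase lies 36.4 kcal/mol under the calculated value.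

Do the bonds change together or one after the other? Along the path C5-C8 lags behind C5-C7. Now C5-C7 against C8-C7. The blind forecast that C5-C7 would change before C8-C7 along the path stays open: the calculation does not settle it. The forecast that the path would run in one stage holds: along the path the bonds change in one stage.

I go on and look at C5 and C8 once more. 100% into the stretch of the path in which the bonds change, the electronic energy at B3LYP-D3(BJ)/def2-SVP in the gas phase stands at 38.5 kcal/mol above the minimum at the reactant end of the path; C8-C7 is 1.50 Å long (bond order 1.02), C5-C8 is 2.23 Å long (0.12), C5-C7 is 2.62 Å long (0.02). The point at 100% of that stretch is not the path's end: its energy stands 24.5 kcal/mol above the minimum at the product end of the path. The step carries a 14.0 kcal/mol reaction energy in electronic energy between the minima at the two ends of the path at B3LYP-D3(BJ)/def2-SVP in the gas phase. For steps of this kind the more reliable ωB97M-V/def2-TZVP puts the reaction energy about 7 kcal/mol lower than B3LYP-D3(BJ)/def2-SVP does, which would make it about +7 kcal/mol for this step.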